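Two rings are drawn, `C[C:8]1(C)[CH:9]=[C:6](c2cc(F)cc(F)c2)[CH:7]=[CH:5][S:1]1` and `CCO[C:6]1=[CH:9][C:8](C)(C)[S:1][CH:5]=[CH:7]1`, each of six atoms with one sulfur among them. What sits on the atoms that matter? S1 is bonded to C5 and to C8, and C8 carries two methyl groups. The reaction as drawn for the 3,5-difluorophenyl member is `C[C:8]1(C)[CH:9]=[C:6](c2cc(F)cc(F)c2)[CH:7]=[CH:5][S:1]1>>C[C:8](C)=[CH:9]/[C:6](c1cc(F)cc(F)c1)=[CH:7]\[CH:5]=[S:1]`, and the ethoxy member breaks the same bond. S1-C8 breaks. C8-C9 rises to a double bond, C6-C7 rises to a double bond and S1-C5 rises to a double bond, while C9-C6 drops to a single bond and C7-C5 drops to a single bond.

Only one thing differs: the group on C6, 3,5-difluorophenyl in one member and ethoxy in the other. Where does that group stand? C6 is joined to C9 and C7, and it is bonded to neither end of S1-C8. Can a group placed there reach the bond that breaks at all?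

The forecaster reasoned that C8 would become electron-poor on separating from S1. A lone-pair donor on C6 should feed density through C9 toward C8, and it should also feed the chain from C7 to S1. The forecaster judged the ethoxy oxygen a strong donor that could stay coplanar throughout. It reasoned that the 3,5-difluorophenyl group would be a weak net acceptor and that it would twist out of the plane. The forecaster concluded that the ethoxy member would have the lower barrier, and it guessed a clear gap between the two.

Here the level is ωB97M-V/def2-TZVP//B3LYP-D3(BJ)/def2-SVP in the gas phase, energies are told in electronic energy and a barrier is measured from the reactant at its lowest located minimum, save where something else is named. As for the ranking of the two members, the blind forecast that the ethoxy member would have the lower barrier holds: the barrier in electronic energy above the reactant at its lowest located minimum at ωB97M-V/def2-TZVP//B3LYP-D3(BJ)/def2-SVP in the gas phase for the ethoxy member, 28.4 kcal/mol, is lower than that for the 3,5-difluorophenyl member, 30.2 kcal/mol. The blind forecast of 3.0 kcal/mol for the gap by which the ethoxy member would lie below the other, both barriers taken in electronic energy above the reactant at its lowest located minimum at ωB97M-V/def2-TZVP//B3LYP-D3(BJ)/def2-SVP in the gas phase, came out 1.2 kcal/mol too large, which counts as a hit. What, then, does the one change do to the barrier? In the calculation, the barrier in electronic energy above the reactant at its lowest located minimum at ωB97M-V/def2-TZVP//B3LYP-D3(BJ)/def2-SVP in the gas phase of the ethoxy member lies 1.8 kcal/mol below that of the 3,5-difluorophenyl member. For the method that produced the geometries, the barrier in electronic energy above the reactant at its lowest located minimum at B3LYP-D3(BJ)/def2-SVP in the gas phase for the ethoxy member, 19.8 kcal/mol, is lower than that for the 3,5-difluorophenyl member, 21.6 kcal/mol.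

Has S1-C8 come equally far at the two saddle points? Answering that needs a definition: by bond order is meant the Wiberg bond order in the IAO basis, by charge the IAO charge, at B3LYP-D3(BJ)/def2-SVP. The transition state is late in both members. For S1-C8 and for C8, the two members are about the same in the share of its change in bond order that S1-C8 has made and the charge on C8, all at the transition state. That leaves two things to ask about: where each step ends, and what sits on the sulfur end of the breaking bond. The reaction energy in electronic energy between the reactant and the product, each at its lowest located minimum at ωB97M-V/def2-TZVP//B3LYP-D3(BJ)/def2-SVP in the gas phase for the ethoxy member, 14.2 kcal/mol, is lower than that for the 3,5-difluorophenyl member, 18.0 kcal/mol. The charge on S1 at the transition state of the 3,5-difluorophenyl member, -0.06 e, is more positive than that at the transition state of the ethoxy member, -0.11 e. Does the charge on S1 at the transition state go along with the barrier here?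

In this pair the lower barrier in electronic energy above the reactant at its lowest located minimum at ωB97M-V/def2-TZVP//B3LYP-D3(BJ)/def2-SVP in the gas phase goes with the more negative charge on S1 at the transition state.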